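The step to read is `COC(=O)[C:1]1=[CH:9][C@H:3]2C[C@@H](C(F)(F)C(F)(F)F)[C@@H:4]1[O:7][C:8]2=O>>COC(=O)[C:1]1=[CH:4][C@H](C(F)(F)C(F)(F)F)C[CH:3]=[CH:9]1.O=[C:8]=[O:7]`. C1 carries the methyl ester group and is doubly bonded to C9. C3 is bonded to C9, to a ring methylene and to the lactone carbonyl carbon C8. C4 is bonded to C1 and to the lactone oxygen O7, and its other ring neighbour bears the pentafluoroethyl group. C8 and O7 thus form a bridge between C3 and C4.

As drawn, from left to right, this step is a retro-Diels-Alder loss of carbon dioxide from the bicyclic adduct of a 2-pyrone and an alkene.

Which bonds have to change? C3-C8 and C4-O7 break, and C8 leaves with O7 as carbon dioxide. O7-C8 rises to a double bond. C3-C9 and C1-C4 rise to double bonds, while C9-C1 drops to a single bond.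

What does this look like from the structures alone? One would expect both bridge bonds to stretch in one pericyclic transition state. The forecaster reasoned that breaking a carbon-carbon and a carbon-oxygen bond at once would have its price before the new pi bonds stood. It reasoned that the ester group on C1 should ease the carbon-oxygen cleavage, which is probably mistaken, since an acceptor there would not stabilise the positive charge that this cleavage tends to leave on C4. The forecaster expected the stable carbon dioxide and the conjugation of the diene with the ester to carry the step downhill in electronic energy. It reasoned that a product short of a benzene ring would keep that push mild.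

How high is the barrier? Energies need a convention here: the level is ωB97M-V/def2-TZVP//B3LYP-D3(BJ)/def2-SVP in the gas phase and the energies are given in electronic energy, unless something else is named; a barrier is counted from the reactant at its lowest located minimum. The calculation finds a 39.3 kcal/mol barrier in electronic energy above the reactant at its lowest located minimum at ωB97M-V/def2-TZVP//B3LYP-D3(BJ)/def2-SVP in the gas phase. The blind forecast of 32.0 kcal/mol for the barrier in electronic energy above the reactant at its lowest located minimum at ωB97M-V/def2-TZVP//B3LYP-D3(BJ)/def2-SVP in the gas phase lies 7.3 kcal/mol under the calculated value.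

From where can the count start? The path's own starting minimum gives a 39.0 kcal/mol barrier in electronic energy above the minimum at the reactant end of the path at ωB97M-V/def2-TZVP//B3LYP-D3(BJ)/def2-SVP in the gas phase.

What do other levels make of the same geometries? With the saddle point and the minima on both sides kept as optimised at B3LYP-D3(BJ)/def2-SVP, the barrier in electronic energy above the reactant at its lowest located minimum in the gas phase comes to 33.3 kcal/mol at B3LYP-D3(BJ)/def2-SVP, 30.1 kcal/mol at B3LYP-D3(BJ)/def2-TZVP, 37.2 kcal/mol at ωB97X-D/6-311+G(d,p), 37.7 kcal/mol at ωB97X-D/def2-TZVP and 39.3 kcal/mol at ωB97M-V/def2-TZVP. Step by step, in electronic energy in the gas phase, the change from B3LYP-D3(BJ)/def2-SVP to B3LYP-D3(BJ)/def2-TZVP//B3LYP-D3(BJ)/def2-SVP lowers the barrier, counted from the reactant at its lowest located minimum, by 3.2 kcal/mol. From the same start, in electronic energy in the gas phase, the change from B3LYP-D3(BJ)/def2-SVP to ωB97X-D/6-311+G(d,p)//B3LYP-D3(BJ)/def2-SVP raises the barrier, counted from the reactant at its lowest located minimum, by 3.9 kcal/mol. The third comparison runs alike: in electronic energy in the gas phase, the change from B3LYP-D3(BJ)/def2-SVP to ωB97X-D/def2-TZVP//B3LYP-D3(BJ)/def2-SVP raises the barrier, counted from the reactant at its lowest located minimum, by 4.4 kcal/mol.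

What does a surrounding continuum do? Going from the gas phase to a conductor-like polarizable continuum model of acetonitrile at B3LYP-D3(BJ)/def2-SVP, in electronic energy, moves the barrier, counted from the reactant at its lowest located minimum, by 0.1 kcal/mol, which counts as about the same, and going from the gas phase to the SMD (solvation model based on density) continuum model of acetonitrile at B3LYP-D3(BJ)/def2-SVP, in electronic energy, moves the barrier, counted from the reactant at its lowest located minimum, by 0.3 kcal/mol, which counts as about the same. For the other solvent, going from the gas phase to a conductor-like polarizable continuum model of toluene at B3LYP-D3(BJ)/def2-SVP, in electronic energy, moves the barrier, counted from the reactant at its lowest located minimum, by 0.0 kcal/mol, which counts as about the same, and going from the gas phase to the SMD (solvation model based on density) continuum model of toluene at B3LYP-D3(BJ)/def2-SVP, in electronic energy, moves the barrier, counted from the reactant at its lowest located minimum, by 0.1 kcal/mol, which counts as about the same.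

Where does the step lead? The two ends of the path show a reaction energy in electronic energy between the minima at the two ends of the path at ωB97M-V/def2-TZVP//B3LYP-D3(BJ)/def2-SVP in the gas phase that comes to -5.6 kcal/mol. The geometry's own level gives a reaction energy in electronic energy between the minima at the two ends of the path at B3LYP-D3(BJ)/def2-SVP in the gas phase that comes to -7.6 kcal/mol. The separate molecules give a reaction energy in electronic energy between the separate, relaxed molecules of the two sides at ωB97M-V/def2-TZVP//B3LYP-D3(BJ)/def2-SVP in the gas phase that comes to -1.3 kcal/mol. The blind forecast of -13.0 kcal/mol for the reaction energy in electronic energy between the separate, relaxed molecules of the two sides at ωB97M-V/def2-TZVP//B3LYP-D3(BJ)/def2-SVP in the gas phase lies 11.7 kcal/mol under the calculated value.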